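In `CO[c:4]1o[cH:9][cH:6][cH:1]1` a methoxy group sits on C4, the ring carbon next to the ring oxygen, and C9 is the ring carbon on the other side of that oxygen. The aldehyde `CC(=O)OC[CH:8]=[O:2]` offers C8 and O2 of its carbonyl group. The reaction as drawn is `CO[c:4]1o[cH:9][cH:6][cH:1]1.CC(=O)OC[CH:8]=[O:2]>>CO[C@@:4]12O[C@@H:9]([CH:6]=[CH:1]1)[C@@H:8](COC(C)=O)[O:2]2`. Two bonds form, C9-C8 and C4-O2, while C8-O2 drops to a single bond and C6-C1 rises to a double bond. The chloro member starts from `Cl[c:4]1o[cH:9][cH:6][cH:1]1`, with chlorine on C4 in the place of the methoxy group. The one change thus stands directly on an atom that gains a bond, and the aldehyde is the same in both reactions.

The forecaster reasoned that electron density would flow from the ring into the carbonyl group of the aldehyde. It expected C4 to carry positive character at the transition state. The forecaster thought that a methoxy group would stabilise that charge directly through an oxygen lone pair. It reasoned that a chloro group would give only weak donation and that its inductive withdrawal would outweigh this. The forecaster concluded that the methoxy member would have the lower barrier and that the gap would be a clear one.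

Unless the sentence names something else, read every energy as electronic energy at ωB97M-V/def2-TZVP on geometries from B3LYP-D3(BJ)/def2-SVP in the gas phase and every barrier as measured from the separated molecules. The blind forecast that the methoxy member would have the lower barrier holds: the barrier in electronic energy above the separated molecules at ωB97M-V/def2-TZVP//B3LYP-D3(BJ)/def2-SVP in the gas phase for the methoxy member, 12.0 kcal/mol, is lower than that for the chloro member, 21.0 kcal/mol. On the size of the gap, the blind forecast of 5.0 kcal/mol for the gap by which the methoxy member would lie below the other, both barriers taken in electronic energy above the separated molecules at ωB97M-V/def2-TZVP//B3LYP-D3(BJ)/def2-SVP in the gas phase, came out 4.0 kcal/mol too small. With chlorine in the place of the methoxy group on C4, the barrier in electronic energy above the separated molecules at ωB97M-V/def2-TZVP//B3LYP-D3(BJ)/def2-SVP in the gas phase of the chloro member lies 9.0 kcal/mol above that of the methoxy member. For comparison, the barrier in electronic energy above the separated molecules at B3LYP-D3(BJ)/def2-SVP in the gas phase for the methoxy member, 8.8 kcal/mol, is lower than that for the chloro member, 18.6 kcal/mol.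

For the transition states, by bond order is meant the Wiberg bond order in the IAO basis, by charge the IAO charge, at B3LYP-D3(BJ)/def2-SVP. The bond that closes on the carbon bearing the group is C4-O2, and it is the one to ask about next. The share of its change in bond order that C4-O2 has made at the transition state of the methoxy member, 25%, is smaller than that at the transition state of the chloro member, 35%. Within each member, at the transition state of the methoxy member, C4-O2 is less advanced than C9-C8, and at the transition state of the chloro member, C9-C8 is further along than C4-O2. The other forming bond is C9-C8, at the ring carbon on the other side of the ring oxygen. The two members are about the same in the share of its change in bond order that C9-C8 has made, the charge on C9 and the charge on C8, all at the transition state. As for the place on the path, the transition state is central in both members.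

The step ends in `CO[C@:4]12[CH:1]=[CH:6][C@H:9](O1)[C@@H:8](COC(C)=O)[O:2]2` and `CC(=O)OC[C@H:8]1[O:2][C@@:4]2(Cl)[CH:1]=[CH:6][C@@H:9]1O2`, with C4 bonded to O2 and to the ring oxygen in both. The reaction energy in electronic energy between the separate, relaxed molecules of the two sides at ωB97M-V/def2-TZVP//B3LYP-D3(BJ)/def2-SVP in the gas phase for the methoxy member, -8.5 kcal/mol, is lower than that for the chloro member, -3.4 kcal/mol.

The charges on the two atoms of C4-O2 come next. The charge on C4 at the transition state of the methoxy member, 0.49 e, is more positive than that at the transition state of the chloro member, 0.27 e. The charge on O2 at the transition state of the methoxy member, -0.57 e, is more negative than that at the transition state of the chloro member, -0.51 e. Does the charge on O2 go along with the barrier here?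

In this pair the lower barrier in electronic energy above the separated molecules at ωB97M-V/def2-TZVP//B3LYP-D3(BJ)/def2-SVP in the gas phase goes with the more negative charge on O2 at the transition state.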